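Look at the board and read off the groups at the reacting atoms: `CC(C(C)C)=[C:5]=[O:4].C[C:9](F)=[C:6]=O>>C/C(C(C)C)=[C:5]1/[O:4][C:6](=O)[C@:9]1(C)F`. The step drawn here, read from left to right, is a [2+2] cycloaddition of two ketenes to a 4-alkylidene beta-lactone (the diketene type). What sits where? In the left-hand molecule, `CC(=[C:5]=[O:4])C(C)C`, a carbon bearing a methyl group and an isopropyl group is double-bonded to C5, and C5 is double-bonded to O4. In the right-hand molecule, `C[C:9](F)=[C:6]=O`, C9 bears a methyl group and a fluorine atom and is double-bonded to C6, and C6 is double-bonded to an oxygen that carries no label. Each molecule is a ketene, with two double bonds meeting at its central carbon: C5 on the left, C6 on the right. Does either end carbon carry a hydrogen? No: each end carbon bears two groups, as you have just read.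

Which atoms join? C9, the end carbon of the fluorinated ketene, bonds to C5, the central carbon of its partner, so the new bond C9-C5 forms. The other new bond, C6-O4, joins the oxygen of the left-hand ketene to the central carbon of the right-hand one. What happens to the old double bonds? C9-C6 drops to a single bond, and C5-O4 drops to a single bond. You now have two new bonds between the molecules, and they close a four-membered ring of C5, O4, C6 and C9. The ring carries an exocyclic double bond on C5 to the carbon with the methyl and isopropyl groups, and a carbonyl oxygen on C6. C9 has become a stereocentre, with its methyl group, its fluorine and two ring neighbours, and it is drawn as one configuration.

Counted from the separated molecules; in this class two molecules meet at the saddle point; all at B3LYP-D3(BJ)/def2-SVP, geometries and harmonic frequencies too, as ideal gases at 298.15 K and 1 atm each. From electronic to Gibbs free energy a barrier adds three changes: zero-point energy, thermal enthalpy, and entropy times minus the temperature. The barrier goes from 14.0 kcal/mol in electronic energy to 27.5 kcal/mol in free energy: by +13.5 kcal/mol. By itself the entropy term is +13.1 kcal/mol: two molecules that moved freely are one unit at the saddle point, and that motion is now vibration. Four in five of 272 counted reactions of the class show a correction from +13.1 kcal/mol to +14.9 kcal/mol, median +14.0 kcal/mol; here it lies inside that range. What to try on a further reaction of the class: add 14.0 kcal/mol, allow a margin of 0.9 kcal/mol; at least four cases in five stayed inside that. This reaction's own sum, 28.0 kcal/mol, misses the computed 27.5 kcal/mol by 0.5 kcal/mol: inside the margin.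

How often such an estimate holds was counted on some computed cases of the class; for further cases it may hold less often.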